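How far along its path does the saddle point of this step lie, and does the step go with the others of its class?

Let us begin at the reactant end of the path, where no bond has started to change, and read the two structures as drawn: `CC(=O)[N-:6][N+:3](C)=[CH2:2].COC(=O)O[CH:4]=[CH2:9]>>COC(=O)O[C@H:4]1[N:6](C(C)=O)[N:3](C)[CH2:2][CH2:9]1`

As drawn, from left to right, this step is a 1,3-dipolar cycloaddition of an azomethine imine to an alkene.

Take the azomethine imine. Three of its atoms do the work: C2, N3 and N6. C2 is a methylene end, joined by a double bond to N3. N3 carries the positive formal charge and a methyl group. N6 is bonded to N3, carries the negative formal charge and bears an acetyl group, attached through its carbonyl carbon.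

Now the alkene. Its two carbons are C4 and C9. C9 is a bare methylene end with two hydrogens. C4 carries one hydrogen and an oxygen, and that oxygen belongs to a methyl carbonate group. The double bond bears no other substituent.

What has to change? Two bonds form. C2-C9 joins the methylene end of the azomethine imine to the methylene end of the alkene. N6-C4 joins the acetyl-bearing nitrogen to the oxygen-bearing carbon. C2-N3 drops to a single bond, and C9-C4 drops to a single bond. No bond breaks outright: the nitrogen-nitrogen bond stays in place, and so do the bonds to the acetyl, methyl and carbonate groups. The question of progress therefore concerns C2-C9 and N6-C4, the two bonds absent at the reactant end.

Go round the product atom by atom: C4, N6, N3, C2, C9 and back to C4, so a ring of five atoms closes, with its two nitrogens next to each other. Both formal charges are gone. N6 keeps its acetyl group and N3 its methyl group, while C2 and C9 are now ring methylene groups. C4 keeps its hydrogen and its carbonate oxygen, has four different neighbours, and is drawn with one configuration. The saddle point between these two ends has the endo shape.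

A bond's progress is the share made of its change in Wiberg bond order from end to end of the path; the energies, electronic, in the gas phase, at B3LYP-D3(BJ)/def2-SVP, count from the complex of the two partners. The barrier comes to 12.4 kcal/mol, the reaction energy to -38.6 kcal/mol. At the saddle point C2-C9 measures 2.19 Å (bond order 0.38) and N6-C4 measures 2.29 Å (bond order 0.27). 32%: so far, on the mean, the two forming bonds have come at the saddle point; over 120 steps of the class, computed alike, the median is 31%, and the middle eight tenths run from 27% to 34%: this step lies inside that span. Cut in two at their median reaction energy, -37.5 kcal/mol, these steps stand so: the more downhill half has its saddle points at a median of 31%, the other half at 32%: within a point of each other: in this class the two halves do not part; this step is of the more downhill half. Beside two other classes computed alike, from the most downhill on, each with its median reaction energy and the median of how far the bonds have come at its saddle points: this step's own class, 120 steps: -37.5 kcal/mol, 31%; 2,117 steps of the kind a Claisen-type [3,3]-sigmatropic rearrangement of an allyl vinyl or allyl aryl ether, sulfide or amine: -16.3 kcal/mol, 44%; 34 steps of the kind a Nazarov cyclisation: -2.8 kcal/mol, 45%. A next step of this step's class has 4 points to allow for around the class's median: eight of ten or more of its steps keep within that.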